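In `Fc1ccc([C:7]#[N+:5][O-:1])cc1.C[C:6]#[C:3]C=O>>C[c:6]1[o:1][n:5][c:7](-c2ccc(F)cc2)[c:3]1C=O`, the bonds to be made are C7-C3 and O1-C6, and the drawing marks no bond as broken. As drawn, from left to right, this step is a 1,3-dipolar cycloaddition of a nitrile oxide to an alkyne. The nitrile oxide `[O-:1][N+:5]#[C:7]c1ccc(F)cc1` is a linear chain of three atoms in the drawing: C7, N5 and O1. C7 is triply bonded to N5, which bears a formal positive charge, and N5 is bonded to O1, which bears a formal negative charge. Beyond the chain, C7 carries a phenyl ring, with fluorine on the ring carbon opposite the one bonded to C7. The alkyne `C[C:6]#[C:3]C=O` is an aldehyde of four carbons, and its triple bond is C3-C6. C6 carries a methyl group, and C3 carries the formyl group; neither alkyne carbon bears hydrogen. The product `C[c:6]1[o:1][n:5][c:7](-c2ccc(F)cc2)[c:3]1C=O` is an isoxazole, a neutral five-membered ring made up of O1, N5, C7, C3 and C6. The new bond C7-C3 joins the carbon of the nitrile oxide to the alkyne carbon with the formyl group. The new bond O1-C6 joins the oxygen of the nitrile oxide to the alkyne carbon with the methyl group. C7-N5, triple in the nitrile oxide, and C3-C6, triple in the alkyne, are both bonds of the ring in the product, and neither is triple there. The formal charges on N5 and O1 are absent from the product. The energies are electronic, in the gas phase; both levels are run on one set of geometries, from B3LYP-D3(BJ)/def2-SVP; each reaction energy is taken between the separate, relaxed molecules of the two sides. This step's reaction energy is -76.7 kcal/mol at B3LYP/def2-SVP and -84.4 kcal/mol at B3LYP-D3(BJ)/def2-SVP: a shift of -7.7 kcal/mol. Within the class, over 231 counted steps, the median shift is -7.0 kcal/mol and eight of ten fall between -8.5 kcal/mol and -5.4 kcal/mol; this step, one of those counted, lies inside that span. With a further step of this class in hand, the reaction energy at B3LYP-D3(BJ)/def2-SVP is estimated as the one at B3LYP/def2-SVP less 7.0 kcal/mol, give or take 1.6 kcal/mol (how far the span above reaches from its median); the margin tells how well the one level can stand in for the other in this class, not how accurate either is. For this step the rule yields -76.7 kcal/mol less 7.0 kcal/mol, that is -83.7 kcal/mol, against -84.4 kcal/mol at B3LYP-D3(BJ)/def2-SVP, a gap of 0.7 kcal/mol, inside the margin.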